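`Cl/[CH:4]=[CH:7]/[CH:9]=[CH2:3].CO/[CH:2]=[CH:6]/C=O>>CO[C@H:2]1[CH2:3][CH:9]=[CH:7][C@@H:4](Cl)[C@@H:6]1C=O`

`Cl/[CH:4]=[CH:7]/[CH:9]=[CH2:3].O=C/[CH:6]=[CH:2]/C(F)(F)F>>O=C[C@H:6]1[C@H:4](Cl)[CH:7]=[CH:9][CH2:3][C@@H:2]1C(F)(F)F`

Taken from left to right as drawn, the one reaction is a Diels-Alder reaction and so is the other.

The single change between the two structures is the group on C2: a methoxy group in the methoxy member, a trifluoromethyl group in the trifluoromethyl member. On the left-hand side of each reaction stand two open-chain molecules. One is common to both members, a chlorine-bearing diene with the carbon chain C4, C7, C9, C3, the double bonds C7-C4 and C3-C9, and the chlorine on C4. The other is an alkene with the double bond C2-C6, a formyl group on C6 and the changed group on C2. On the right-hand side of each stands one molecule with a six-membered carbon ring running C2, C3, C9, C7, C4, C6. It has two bonds that the left-hand side lacks, C3-C2 and C4-C6, and these close the ring. The double bonds C7-C4, C3-C9 and C2-C6 are gone: each drops to a single bond. C9-C7 rises to a double bond. The changed group sits directly on an atom whose bonds change, on both sides: on the left on the alkene carbon C2, on the right on the ring carbon C2, which bears the new bond to C3 and the single bond to C6.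

Structures are not part of the comparison: reactants and products are those optimised at B3LYP-D3(BJ)/def2-SVP for both levels; a difference of 1.0 kcal/mol or less is too close to call; above that, the lower reaction energy is the more negative or less positive one; for both members the reaction energy is taken between the separate, relaxed molecules of the two sides, right-hand side less left-hand side; what is compared throughout is the electronic reaction energy in the gas phase.

For the reaction energy at M06-2X/def2-TZVP the calculation returns -35.1 kcal/mol for the methoxy member and -45.8 kcal/mol for the trifluoromethyl member: the trifluoromethyl member is lower in reaction energy by 10.7 kcal/mol.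

At ωB97M-V/def2-TZVP the reaction energy of the methoxy member is -38.1 kcal/mol and that of the trifluoromethyl member -48.0 kcal/mol; the difference comes to 9.9 kcal/mol, and the lower value belongs to the trifluoromethyl member.

Subtracting the methoxy member's reaction energy from the trifluoromethyl member's gives the energy of a formal exchange: the trifluoromethyl member's reaction forwards, the methoxy member's backwards.

As the level changes, the methoxy member's reaction energy shifts by -3.0 kcal/mol, the trifluoromethyl member's by -2.2 kcal/mol; the difference between the two changes by 0.8 kcal/mol, from -10.7 kcal/mol to -9.9 kcal/mol.

From 3,823 reactions of this class 3,579 pairs were formed and counted: the median shift of a reaction energy is 2.6 kcal/mol in size, the median change of a difference 0.2 kcal/mol; eight in ten differences change by 0.4 kcal/mol or less; of 2,149 pairs with a lower member at M06-2X/def2-TZVP, that member is still the lower at ωB97M-V/def2-TZVP in 2,058, the other one in none, and the call is too close in 91; this pair is part of that count.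

If the pair is a new one of this class, the difference at M06-2X/def2-TZVP is kept as the estimate at ωB97M-V/def2-TZVP, with 0.4 kcal/mol either way covering eight cases out of ten; in 2,058 of the 2,149 ranked pairs the lower member stays the same; the 0.2 kcal/mol of a difference compares with 2.6 kcal/mol for a reaction energy on its own: at least double; whether either level is right in itself, these counts do not say.

Carried over unchanged, this pair's difference would be off by 0.8 kcal/mol, outside the 0.4 kcal/mol allowed; at M06-2X/def2-TZVP as at ωB97M-V/def2-TZVP, the lower reaction energy belongs to the trifluoromethyl member.

How often such an estimate holds was counted on some computed cases of the class; for further cases it may hold less often.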